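Which bonds change in the step `CC(C)(C)O/[CH:5]=[CH:8]\[O:3][CH2:9]/[CH:4]=[CH:2]/C>>CC(C)(C)O[C@@H:5]([C@H:2](C)[CH:4]=[CH2:9])[CH:8]=[O:3]`, and what barrier does the calculation give for it?

A tert-butoxy group sits on C5 of the reactant `CC(C)(C)O/[CH:5]=[CH:8]\[O:3][CH2:9]/[CH:4]=[CH:2]/C`, and a methyl group sits on C2. C5 and C8 share one double bond, C4 and C2 the other, and O3 joins C8 to the methylene carbon C9, which is bonded to C4. The step drawn here, read from left to right, is a Claisen-type [3,3]-sigmatropic rearrangement of an allyl vinyl or allyl aryl ether, sulfide or amine.

The new bond is C5-C2, which joins the carbon bearing the tert-butoxy group to the carbon bearing the methyl group. O3-C9 breaks. C8-O3 rises to a double bond, and C9-C4 rises to a double bond. C5-C8 drops to a single bond, and C4-C2 drops to a single bond. At the saddle point the reacting atoms form a ring of six atoms, lying roughly as in the boat form of cyclohexane. In the product `CC(C)(C)O[C@@H:5]([C@H:2](C)[CH:4]=[CH2:9])[CH:8]=[O:3]`, C8 is an aldehyde carbon bonded to C5, and C9 is a terminal methylene carbon double-bonded to C4. C5 and C2 are neighbouring stereocentres, each with one hydrogen, and the drawing gives each a defined configuration.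

Every barrier is taken from the reactant at its lowest located minimum; the geometries are those optimised in the gas phase, and a solvent model enters by single-point energies on them; the level is B3LYP-D3(BJ)/def2-SVP throughout, and the kind of energy is electronic. For this step the calculation gives a barrier of 27.6 kcal/mol in the gas phase and of 26.0 kcal/mol in a conductor-like polarizable continuum model of toluene; the shift with the change of medium is -1.6 kcal/mol. Looking at all 2,229 counted steps of this class, the barrier shifts by a median of -0.6 kcal/mol, in eight of ten steps by -1.1 kcal/mol to -0.1 kcal/mol; this step, itself counted, lies below that span. If a further step of this class is in question, take 0.6 kcal/mol off the value in the gas phase, and the result estimates that step's barrier in the conductor-like model of toluene, the margin being 0.5 kcal/mol, the span's greatest distance from the median; the margin is as wide as the shift scatters in the class and says nothing of a model's accuracy; more than half of the median shift is margin here (0.5 kcal/mol of 0.6 kcal/mol): the direction carries to a further step, the size much less so. Carried out on this step, the rule gives 27.6 kcal/mol less 0.6 kcal/mol, that is 27.0 kcal/mol; the calculation in the conductor-like model of toluene gives 26.0 kcal/mol; the two lie 1.0 kcal/mol apart, outside the margin; had nothing been taken off, 1.6 kcal/mol would lie between the two.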